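Which groups sit on the reacting atoms? Each carbon of the alkyne carries one hydrogen as its only group, and the boron atom carries chlorine beside the two oxygens of a ring. The step as drawn is `[CH:9]#[CH:4].c1ccc2c(c1)O[B:6]([Cl:1])O2>>c1ccc2c(c1)O[B:6](/[CH:9]=[CH:4]\[Cl:1])O2`. The step drawn here, read from left to right, is a haloboration of an alkyne, boron and the halogen adding to one side over four centres.

What are the molecules on the two sides? One partner is ethyne, `[CH:9]#[CH:4]`, with C9 and C4 joined by a triple bond; these two carbons are equivalent, and only their labels tell them apart. The other partner, `ClB1Oc2ccccc2O1`, is built on a five-membered ring of one boron, two oxygens and two carbons shared with a benzene ring. The right side holds a single molecule, `Cl/C=C\B1Oc2ccccc2O1`, in which a two-carbon chain links the ring boron to chlorine. Every atom of both partners is present in that one product, with no by-product beside it.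

Which bonds are new, and which are gone? Two bonds form, C9-B6 and C4-Cl1. One bond breaks, B6-Cl1. C9-C4 is a triple bond on the left and a double bond on the right.

What stands at the reacting atoms on the product side? C9 carries boron and one hydrogen, while C4 carries chlorine and one hydrogen. Across the double bond, boron and chlorine are drawn cis.

The level is B3LYP-D3(BJ)/def2-SVP in the gas phase, for geometries and harmonic frequencies too; both reaction energies are differences between the separate, relaxed molecules of the two sides, product side less reactant side; throughout this class two molecules become one; 298.15 K, every species an ideal gas at 1 atm. This step has an electronic reaction energy of -25.0 kcal/mol; in free energy it stands at -12.5 kcal/mol: a correction of +12.5 kcal/mol. Two molecules end as one, so free motion has turned into vibration: the entropy term alone comes to +9.9 kcal/mol; the rest of the correction, +2.6 kcal/mol, is zero-point energy and thermal enthalpy. Class aside, over 22,021 computed steps in which two molecules become one, none larger than 28 non-hydrogen atoms, the corrections centre on a median of +18.1 kcal/mol, with four in five between +16.1 kcal/mol and +19.7 kcal/mol; for a similar step of a class not counted here: add 18.1 kcal/mol to its electronic reaction energy; margin 2.0 kcal/mol. The margin is too narrow for some kinds of joining, though, whose correction is only about 15 kcal/mol. Set apart as this class, 62 counted steps show a median correction of +13.7 kcal/mol, with +12.6 kcal/mol to +14.6 kcal/mol for four in five; this step lies under that range. With the class known, add 13.7 kcal/mol to a further step's electronic reaction energy to get the one in free energy, with a margin of 1.1 kcal/mol (how far that range reaches from its median); both margins are on the correction between the two kinds of energy, neither on the level's own error. On this step the coarser rule gives -6.9 kcal/mol against -12.5 kcal/mol computed: 5.6 kcal/mol apart, outside the coarser rule's margin of 2.0 kcal/mol. Worked with the class's median, -25.0 kcal/mol plus 13.7 kcal/mol comes to -11.3 kcal/mol, 1.2 kcal/mol from the computed -12.5 kcal/mol, outside the class's margin of 1.1 kcal/mol; of the two the class's rule lands nearer.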